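Trust nothing yet but the drawing, and begin at the reactant end of the path, with the reaction as drawn: `c1coc([C:1]#[N+:9][CH-:10]/[CH:2]=[CH:4]\[CH3:7])c1>>c1coc(/[CH:1]=[N:9]/[CH:10]=[CH:2]\[CH:4]=[CH2:7])c1`.

As drawn, from left to right, this step is a [1,6] shift of hydrogen from a methyl group, cis to the dipole on the far carbon of the vinyl group, to the nitrile carbon of a C-vinyl nitrile ylide, giving a 2-azatriene.

On the left, a furan ring carries C1, and C1 is triply bonded to N9, which bears the formal plus charge. N9 is joined to C10, which bears the formal minus charge. C10 is attached to C2, C2 is doubly bonded to C4, and C4 carries the methyl carbon C7, one of whose hydrogens is named H7. On the right, C1 still carries the furan ring, now with the former H7 on it and a double bond to N9. The formal charges are gone, and the chain from N9 runs through C10, C2 and C4 to C7, with double bonds between C10 and C2 and between C4 and C7.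

One bond forms, H7-C1, and one breaks, H7-C7. In the drawing, C7-C4 rises to a double bond, C2-C10 rises to a double bond, and C4-C2 drops to a single bond. C7 and C1 are the two ends of the chain C7, C4, C2, C10, N9, C1, and H7 has to cross from the one to the other.

A drawing gives no distances and no energies, so those have to come from the calculation alone. Unless something else is named, barriers are counted from the minimum at the reactant end of the path and given in electronic energy, in the gas phase, at B3LYP-D3(BJ)/def2-SVP. Here, by bond order is meant the Wiberg bond order in the IAO basis, by charge the IAO charge.

Where does H7 stand between C7 and C1, and what does that position cost? 22% of the way along the stretch of the path in which the bonds change, the electronic energy at B3LYP-D3(BJ)/def2-SVP in the gas phase lies 5.2 kcal/mol above the minimum at the reactant end of the path; H7-C1 measures 1.97 Å (bond order 0.07), H7-C7 measures 1.12 Å (0.87).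

The atom to watch stays H7.

Where does the transition state lie? The transition state lies at 62% of the stretch of the path in which the bonds change.

How high is that saddle point? In the calculation it stands at a barrier of 10.6 kcal/mol above the minimum at the reactant end of the path, in electronic energy at B3LYP-D3(BJ)/def2-SVP in the gas phase, beside a barrier of 13.4 kcal/mol above the minimum at the reactant end of the path, in electronic energy at ωB97M-V/def2-TZVP//B3LYP-D3(BJ)/def2-SVP in the gas phase.

How far has the bond change gone there? The two forming and breaking bonds have made 43% of their change in bond order at the transition state, on average: by that measure (under 40% early, over 60% late) it is central; where it lies on the way, in per cent of the stretch, is another measure.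

Along the path the bonds change in one stage.

C1 is the atom that holds the former H7 in the drawing on the right, and C7 the atom that gives it up. Which of the two holds H7 at the last point of the stretch? 100% of the way along the stretch of the path in which the bonds change, the electronic energy at B3LYP-D3(BJ)/def2-SVP in the gas phase lies 5.5 kcal/mol below the minimum at the reactant end of the path; H7-C1 measures 1.10 Å (bond order 0.86), H7-C7 measures 2.01 Å (0.04).

The point at 100% of that stretch is not the path's end: its energy stands 11.1 kcal/mol above the minimum at the product end of the path. The calculation gives a -16.6 kcal/mol reaction energy between the minima at the two ends of the path, in electronic energy at B3LYP-D3(BJ)/def2-SVP in the gas phase.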